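Question: for the rearrangement `O[C:6]12C[NH:3][CH2:5][CH:1]1N2>>O[C:6]1(N[CH:1]=[CH2:5])C[NH:3]1`, how high is the barrier, how long are the changing bonds at the saddle point, and where along the path does that saddle point lie?

The forecaster could see the two drawn structures, the bonds that change, and the level and medium that were asked for; it could see no energy, no length and no bond order. The reactant `O[C:6]12C[NH:3][CH2:5][CH:1]1N2` is a bicycle in which a three-membered ring with one nitrogen shares the C6-C1 edge with a five-membered ring that contains N3. C6 carries the hydroxyl group. In the product `[CH2:5]=[CH:1]N[C:6]1(O)C[NH:3]1` a three-membered ring is present again, now built from C6, N3 and the methylene carbon between them. The five-membered ring has been opened. To get there, C6-C1 breaks and C5-N3 breaks, C6-N3 forms, and C1-C5 rises to a double bond. The nitrogen that bridged C6 and C1 stays attached to both and ends up as the link between C6 and the vinyl group. The four reacting atoms C6, C1, C5 and N3 make up the ring in which the change takes place.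

The forecaster reasoned that a carbon-carbon bond and a carbon-nitrogen bond must both be given up while the lone pair of N3 reaches across to C6. It thought that the rigid bicycle would align this approach poorly, so that the climb should be costly. The forecaster argued that the hydroxyl group and the ring nitrogen on C6 would support positive character at that carbon as C6-C1 lengthens. It judged the step to be a shift of a small ring that could still be reached thermally with effort. The forecaster assumed that bond breaking and bond making would be balanced and that the two ends of the path would lie close in energy. The forecaster concluded that the saddle point should lie near the middle of the path. It expected C6-C1 and C6-N3 to stand there at one and the same partial distance.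

Now the calculation, beginning with geometry. The bond that opens the bicycle starts with C6-C1 measuring 1.49 Å at the reactant end of the path, and the optimised saddle point has C6-C1 measuring 2.39 Å at the transition state. The forecast of 2.05 Å for C6-C1 came out 0.34 Å too short. The new bond to nitrogen comes next: the same structure shows C6-N3 measuring 1.80 Å, on the way to C6-N3 measuring 1.44 Å at the product end of the path. On that distance, the blind forecast of 2.05 Å for C6-N3 at the transition state came out 0.25 Å too long. The third bond of the set appears with C5-N3 measuring 1.47 Å at the reactant end of the path and C5-N3 measuring 1.58 Å at the transition state.

How far has each bond come? A word on the measure is needed: the bond orders are of Wiberg's kind, in the IAO basis and the charges are IAO charges, at B3LYP-D3(BJ)/def2-SVP. By that measure C6-C1 stands at 95% of its change in bond order at the transition state, and C6-N3 stands at 54% of its change in bond order. For the ring-opening bond to nitrogen, C5-N3 stands at 20% of its change in bond order. The carbon-carbon bond of the future vinyl group has a C1-C5 bond order of 1.17. As for the sequence, along the path C6-N3 lags behind C6-C1, and along the path C6-C1 changes before C5-N3. The charges belong to the same analysis. The computed structures have C1 with a charge of -0.07 e at the reactant end of the path and C1 with a charge of -0.46 e at the transition state. Its former partner appears as C6 with a charge of 0.31 e at the reactant end of the path and C6 with a charge of 0.40 e at the transition state. Over the whole set, on average the three forming and breaking bonds stand at 57% of their change in bond order. Regarding the place of the saddle point on the path: the blind forecast that the transition state would be central holds: the saddle point is central.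

What remains is the energy, and its convention comes with it: the level is M06-2X/def2-TZVP//B3LYP-D3(BJ)/def2-SVP in the gas phase and the energies are given in electronic energy, unless something else is named; a barrier is counted from the minimum at the reactant end of the path. The two minima are separated by a reaction energy in electronic energy between the minima at the two ends of the path at M06-2X/def2-TZVP//B3LYP-D3(BJ)/def2-SVP in the gas phase that comes to 12.4 kcal/mol. At this level the two ends lie further apart in energy than the forecaster had assumed. The climb from the bicycle to the four-membered saddle point is an 80.3 kcal/mol barrier in electronic energy above the minimum at the reactant end of the path at M06-2X/def2-TZVP//B3LYP-D3(BJ)/def2-SVP in the gas phase. The blind forecast of 38.0 kcal/mol for the barrier in electronic energy above the minimum at the reactant end of the path at M06-2X/def2-TZVP//B3LYP-D3(BJ)/def2-SVP in the gas phase came out 42.3 kcal/mol too low.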